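Notes to self on `N[C:5]1([OH:3])OO[C:7](=O)[O:2]1>>N[C:5](OO[C:7](=O)[OH:3])=[O:2]`. Start with what the drawing shows. The reactant `N[C:5]1([OH:3])OO[C:7](=O)[O:2]1` is a five-membered ring made of C5, two peroxide oxygens, C7 and O2. C5 carries an amino group and the hydroxyl oxygen O3 outside the ring, and inside the ring it is bonded to a peroxide oxygen and to O2. C7 is a carbonyl carbon, bonded to the other peroxide oxygen and to O2. The product `N[C:5](=[O:2])OO[C:7](=O)[OH:3]` is an open chain: the peroxide link between C5 and C7 is still there, but O2 now belongs to C5 alone and the hydroxyl group sits on C7.

So the bookkeeping is this. C7-O3 forms. C7-O2 breaks, which opens the ring. C5-O3 breaks, and C5-O2 rises to a double bond. The hydroxyl group keeps its hydrogen; it moves as a whole from one carbon to the other. The reacting atoms C5, O3, C7 and O2 make a ring of four atoms at the transition state.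

Open questions for the walk along the path. Where do the atoms stand at the start of the stretch in which the bonds change, and what is the energy there? Where does the transition state lie? Which of the three bonds has come furthest at that point? How high is the top? Does the path have one stage or several?

Conventions, so I do not mix things up later: bond orders are Wiberg bond orders in the IAO basis and charges are IAO charges; the level is B3LYP-D3(BJ)/def2-SVP in the gas phase and the energies are given in electronic energy, unless something else is named; a barrier is counted from the minimum at the reactant end of the path.

Begin at the reactant end and look at the gap between C7 and the hydroxyl oxygen, alongside the two ring-side bonds that have to go. In the calculation, 1% into the stretch of the path in which the bonds change, the electronic energy at B3LYP-D3(BJ)/def2-SVP in the gas phase stands at 12.3 kcal/mol above the minimum at the reactant end of the path; C7-O3 is 2.50 Å long (bond order 0.01), C7-O2 is 1.36 Å long (1.00), C5-O3 is 1.40 Å long (0.95).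

Next thing to locate is the saddle point. On the path, the transition state comes at 47% of the stretch of the path in which the bonds change, and judged by how far the bond changes have come, the transition state is central. For the state of the bonds there, at the transition state, C5-O3 is further along than C7-O3, and C5-O3 is further along than C7-O2 at the transition state. The midpoints of the single bonds are worth noting too: C5-O3 is half changed at 42% of the stretch of the path in which the bonds change, C7-O3 is half changed at 52% of that stretch, and C7-O2 is half changed at 59% of that stretch.

Now the height. The top of the path corresponds to a barrier of 50.8 kcal/mol in electronic energy above the minimum at the reactant end of the path at B3LYP-D3(BJ)/def2-SVP in the gas phase. A single point on the same geometries yields a barrier of 50.5 kcal/mol in electronic energy above the minimum at the reactant end of the path at ωB97M-V/def2-TZVP//B3LYP-D3(BJ)/def2-SVP in the gas phase.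

As for the overall form, the path runs in one stage.

Past the top, check where the hydroxyl oxygen has ended up and what remains of the link from C7 to O2. Computed for that side, 74% into the stretch of the path in which the bonds change, the electronic energy at B3LYP-D3(BJ)/def2-SVP in the gas phase stands at 22.7 kcal/mol above the minimum at the reactant end of the path; C7-O3 is 1.41 Å long (bond order 0.93), C7-O2 is 1.84 Å long (0.27), C5-O3 is 2.29 Å long (0.03).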